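Bonds to make and break in `C/[CH:7]=[CH:8]/C.C[C:1](=[O:5])[O:4][OH:2]>>C[C@@H:7]1[C@@H:8](C)[O:2]1.C[C:1]([OH:5])=[O:4]`: C7-O2, C8-O2 and H2-O5 form, O2-H2 and O2-O4 break. The step drawn here, read from left to right, is an epoxidation of an alkene by a peracid (the Prilezhaev reaction). The alkene is `C/[CH:7]=[CH:8]/C`, a chain of four carbons with its double bond between C7 and C8, the two inner atoms. Each of these carbons bears one methyl group and one hydrogen, and the two methyl groups lie trans across the double bond as drawn. No other group stands on either reacting carbon. The peracid is `C[C:1](=[O:5])[O:4][OH:2]`, peracetic acid. C1 carries a methyl group, a double bond to O5 and a single bond to O4. O4 is joined to O2 by the peroxide link, and O2 is the terminal oxygen, bearing H2. The reacting atoms of the acid thus run in a line: O5, C1, O4, O2, H2. O2 is the atom that passes to the alkene, and H2 goes to the other end of that line, O5. C1-O5 drops to a single bond. O4-C1 rises to a double bond. C7-C8 drops to a single bond. The new ring in `C[C@H:7]1[O:2][C@@H:8]1C` has three members, C7, C8 and O2, and each of the two carbons keeps its methyl group and its hydrogen. The other product is acetic acid, `C[C:1](=[O:4])[OH:5]`, with O4 now the carbonyl oxygen on C1 and O5 the hydroxyl oxygen carrying H2. Both barriers are electronic energies in the gas phase, counted from the separated molecules, on geometries from B3LYP-D3(BJ)/def2-SVP. +1.1 kcal/mol: by so much this step's barrier moves from B3LYP-D3(BJ)/def2-SVP, 10.5 kcal/mol, to B3LYP-D3(BJ)/def2-TZVP, 11.6 kcal/mol. The class's own record, 149 steps computed alike: a median move of +1.9 kcal/mol, eight of ten from +0.8 kcal/mol to +3.1 kcal/mol: this step lies inside that span. Add the class's median to a barrier at B3LYP-D3(BJ)/def2-SVP: in eight of ten or more of these steps the sum lay within 1.2 kcal/mol of the barrier at B3LYP-D3(BJ)/def2-TZVP; on a next step of the class allow for as much. Tried on this step: 12.4 kcal/mol expected, 11.6 kcal/mol found at B3LYP-D3(BJ)/def2-TZVP: off by 0.8 kcal/mol, inside the allowance.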